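`C[Si](C)(C)[C:5]1=[CH:6][CH2:4][C:3](=O)[O:7][C@@H:9]1C`

A trimethylsilyl group on C5 and a methyl group on C9 mark the reacting atoms in `C[Si](C)(C)[C:5]1=[CH:6][CH2:4][C:3](=O)[O:7][C@@H:9]1C>>C[Si](C)(C)/[C:5](=[CH:9]/C)[CH:6]=[CH2:4].O=[C:3]=[O:7]`. The step drawn here, read from left to right, is a retro-hetero-Diels-Alder loss of carbon dioxide from a 3,6-dihydro-2-pyranone to a diene. The reactant `C[C@H:9]1[O:7][C:3](=O)[CH2:4][CH:6]=[C:5]1[Si](C)(C)C` is a six-membered cyclic ester with ring atoms C3, O7, C9, C5, C6 and C4, a carbonyl oxygen on C3 and a double bond C5-C6. C5 bears silicon and no hydrogen, C6 one hydrogen and C4 two hydrogens; C9 bears one hydrogen beside its methyl group and is a stereocentre as drawn. Two bonds break, C4-C3 and C9-O7. C3 and O7, with the carbonyl oxygen, leave as carbon dioxide `O=[C:3]=[O:7]`. O7-C3 rises to a double bond. In the four-carbon chain C4, C6, C5, C9 of the diene `[CH2:4]=[CH:6]/[C:5](=[CH:9]\C)[Si](C)(C)C`, C4 is the methylene end and C9 the other end. C4-C6 rises to a double bond and C5-C9 rises to a double bond, while C6-C5 drops to a single bond. All barriers rest on electronic energies from B3LYP-D3(BJ)/def2-SVP; each barrier stands above the reactant at its lowest located minimum; a solvent model enters by single points alone, on the geometries optimised in the gas phase. This step's barrier stands at 42.5 kcal/mol in the gas phase and at 41.4 kcal/mol in a conductor-like polarizable continuum model of toluene, a shift of -1.1 kcal/mol with the change of medium. Among the steps counted for the class, 493 in all, the median shift of the barrier is -1.2 kcal/mol; eight of ten lie between -2.2 kcal/mol and -0.4 kcal/mol; this step is one of the counted; it lies within that span. With a further step of the class in view, the class's rule gives that step's barrier in the conductor-like model of toluene as the one in the gas phase less 1.2 kcal/mol; the margin on that is 1.0 kcal/mol (so far does the span reach from its median); the margin speaks of the shift alone and leaves open whether the continuum model is right; more than half of the median shift is margin here (1.0 kcal/mol of 1.2 kcal/mol): the direction carries to a further step, the size much less so. Carried out on this step, the rule gives 42.5 kcal/mol less 1.2 kcal/mol, that is 41.3 kcal/mol; in the conductor-like model of toluene the calculation finds 41.4 kcal/mol, so that 0.1 kcal/mol lies between the two, inside the margin; without the 1.2 kcal/mol of the rule the gap is 1.1 kcal/mol.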